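`Cl[C:9]1=[CH:6]C[CH:3]=[CH:5]1.C[CH:2]=[O:8]`

Six atoms make up the ring in which everything happens: C2 and O8 of the aldehyde `C[CH:2]=[O:8]`, and C3, C5, C9 and C6 of the chlorinated diene `Cl[C:9]1=[CH:6]C[CH:3]=[CH:5]1`. Reading the drawn structures, C3-C2 forms and C6-O8 forms. C3-C5 drops to a single bond, C9-C6 drops to a single bond, and C2-O8 drops to a single bond, while C5-C9 rises to a double bond. The outcome is the bicyclic ether `C[C@H]1O[C@H]2C[C@@H]1C=C2Cl`, reached through the exo arrangement.

How high is the climb to that saddle point? And which figure is meant when somebody quotes it? A convention comes before any value: what follows is electronic energy at ωB97M-V/def2-TZVP on geometries from B3LYP-D3(BJ)/def2-SVP in the gas phase wherever nothing else is named, with each barrier counted from the separated molecules.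

On that footing the computed result is a barrier of 24.1 kcal/mol in electronic energy above the separated molecules at ωB97M-V/def2-TZVP//B3LYP-D3(BJ)/def2-SVP in the gas phase. What comes out when the further contributions are taken in one by one? With the vibrational ground level included, the same saddle point has a barrier of 26.6 kcal/mol in electronic energy with zero-point energy above the separated molecules at ωB97M-V/def2-TZVP//B3LYP-D3(BJ)/def2-SVP in the gas phase. The enthalpy of activation is the heat content of the transition state minus that of the starting materials. Here it appears as a barrier of 25.6 kcal/mol in enthalpy above the separated molecules at ωB97M-V/def2-TZVP//B3LYP-D3(BJ)/def2-SVP in the gas phase.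

What does the step to free energy do? The calculation finds a barrier of 39.6 kcal/mol in free energy (harmonic, 1 atm) above the separated molecules at ωB97M-V/def2-TZVP//B3LYP-D3(BJ)/def2-SVP in the gas phase. Treating the soft vibrations differently leads to a barrier of 39.7 kcal/mol in free energy (low modes after Grimme, 1 atm) above the separated molecules at ωB97M-V/def2-TZVP//B3LYP-D3(BJ)/def2-SVP in the gas phase. Changing the standard state as well brings a barrier of 37.8 kcal/mol in free energy (low modes after Grimme, 1 M) above the separated molecules at ωB97M-V/def2-TZVP//B3LYP-D3(BJ)/def2-SVP in the gas phase.

Every value up to this point shares one starting point. From where else can the count begin? When the two molecules have already come together, the optimised structures yield a barrier of 29.3 kcal/mol in electronic energy above the complex of the two partners at ωB97M-V/def2-TZVP//B3LYP-D3(BJ)/def2-SVP in the gas phase. For the free energy the same change of starting point leaves a barrier of 32.7 kcal/mol in free energy (low modes after Grimme, 1 atm) above the complex of the two partners at ωB97M-V/def2-TZVP//B3LYP-D3(BJ)/def2-SVP in the gas phase.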